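What barrier and what transition state does the step `C/[CH:1]=[CH:2]/[CH:4]=[C:6](/Cl)[CH3:8]>>C[CH2:1]/[CH:2]=[CH:4]\[C:6](Cl)=[CH2:8]` have?

The forecaster pictured H8 shared between C8 and C1 at the transition state, over a delocalized carbon chain.

As drawn, from left to right, this step is a [1,5]-sigmatropic hydrogen shift.

The drawing gives the changes at once. H8 sits on C8, the methyl carbon attached to C6, and C1 is the chain carbon that carries the other methyl group. H8-C8 breaks and H8-C1 forms. C8-C6 and C4-C2 each rise to a double bond, while C6-C4 and C2-C1 each drop to a single bond. The chlorine stays on C6.

The forecaster judged that this chlorine should move the barrier only slightly. The forecaster assumed that the reactant would have to fold from an extended lowest minimum into a cisoid diene, and that this cost would be part of the barrier. The forecaster reasoned that the product would trade an internal, more substituted double bond at C6 for a terminal methylene and would lie above the reactant. The forecaster inferred that this should pull the transition state past the midpoint, so that it would be late. H8-C1 was expected to be a little shorter than H8-C8, with both stretched beyond a normal carbon-hydrogen bond.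

The height of the climb comes next, and it needs a convention: unless something else is named, an energy here is an electronic energy with zero-point energy at ωB97M-V/def2-TZVP on geometries from B3LYP-D3(BJ)/def2-SVP in the gas phase and a barrier is counted from the reactant at its lowest located minimum.

One set of structures, the saddle point and the minima on both sides as optimised at B3LYP-D3(BJ)/def2-SVP, gives a barrier in electronic energy with zero-point energy above the reactant at its lowest located minimum in the gas phase of 36.6 kcal/mol at B3LYP-D3(BJ)/def2-SVP, 39.9 kcal/mol at M06-2X/def2-TZVP, 35.1 kcal/mol at PBE0-D3(BJ)/def2-SVP, 38.9 kcal/mol at ωB97X-D/6-311+G(d,p) and 39.6 kcal/mol at ωB97M-V/def2-TZVP.

The blind forecast of 38.0 kcal/mol for the barrier in electronic energy with zero-point energy above the reactant at its lowest located minimum at ωB97M-V/def2-TZVP//B3LYP-D3(BJ)/def2-SVP in the gas phase was 1.6 kcal/mol too low, which counts as a hit.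

The far end of the profile comes in with a reaction energy of 8.2 kcal/mol at ωB97M-V/def2-TZVP//B3LYP-D3(BJ)/def2-SVP in the gas phase, in electronic energy with zero-point energy, between the reactant and the product, each at its lowest located minimum.

The continuum media are the next question.

Going from the gas phase to the SMD (solvation model based on density) continuum model of acetonitrile at B3LYP-D3(BJ)/def2-SVP, in electronic energy, moves the barrier, counted from the reactant at its lowest located minimum, by 0.3 kcal/mol: the two values count as about the same.

Going from the gas phase to the SMD (solvation model based on density) continuum model of toluene at B3LYP-D3(BJ)/def2-SVP, in electronic energy, moves the barrier, counted from the reactant at its lowest located minimum, by 0.3 kcal/mol: the two values count as about the same.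

How far has the hydrogen moved at the saddle point? The breaking bond is taken up here, and on the reactant side stands an H8-C8 distance of 1.10 Å at the reactant end of the path. Next comes an H8-C8 distance of 1.45 Å at the transition state.

The forecast of 1.47 Å for H8-C8 was 0.02 Å too long, which counts as a hit.

The forming bond is read from the other side of the path, which offers an H8-C1 distance of 1.10 Å at the product end of the path. Its value at the saddle point comes as an H8-C1 distance of 1.43 Å at the transition state.

The forecast of 1.42 Å for H8-C1 was 0.01 Å too short, which counts as a hit.

The electronic description supplies the remaining answer: charges are IAO charges and bond orders are Wiberg bond orders in the IAO basis, at B3LYP-D3(BJ)/def2-SVP. For the moving hydrogen the path offers H8 with a charge of 0.15 e at the reactant end of the path, then H8 with a charge of 0.14 e at the transition state. The carbon that gives up the hydrogen appears as C8 with a charge of -0.39 e at the reactant end of the path, then C8 with a charge of -0.36 e at the transition state. The carbon that receives it appears as C1 with a charge of -0.12 e at the reactant end of the path, then C1 with a charge of -0.19 e at the transition state.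

The bonds to the hydrogen come out with a bond order of 0.45 for H8-C8 and a bond order of 0.47 for H8-C1. Of the chain bonds that become double, the saddle point has a bond order of 1.38 for C8-C6 and a bond order of 1.48 for C4-C2. The two that become single have a bond order of 1.41 for C6-C4 and a bond order of 1.35 for C2-C1.

On the position of the saddle point along the path, H8-C8 has covered 53% of the way to its product bond order.

Likewise, H8-C1 has covered 49% of the way to its product bond order.

The two forming and breaking bonds have made 51% of their change in bond order on average.

The blind forecast that the transition state would be late does not hold: this is a central transition state.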